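In `C[C:9](=O)[CH2:4]CC(O)[CH:6]=[O:8]>>C[C:9](=O)[O:8][CH:6]1C(O)C[CH2:4]1`, two bonds have to be made, C4-C6 and C9-O8, one has to be broken, C4-C9, and C6-O8 drops to a single bond. A carbon-carbon bond forms, a carbon-oxygen bond forms, a carbon-carbon bond breaks and a carbon-oxygen double bond becomes a single bond: this step and the other members of its class, steps that start from one molecule, taken from two public data sets and computed anew, share this pattern of bonds. For the class it counts which bonds change and which of them share an atom, nothing else in the molecule; no member has more than 10 non-hydrogen atoms. The reactant is an open chain of six carbons with a carbonyl group near one end and another at the other end. C9 is the ketone carbon: it bears a methyl group and the ketone oxygen, and its third neighbour is the methylene carbon C4. C6 is the aldehyde carbon: it bears one hydrogen and the aldehyde oxygen O8. Its neighbour in the chain is a carbon that carries a hydroxyl group. A second methylene carbon links that carbon to C4, which places two carbons between C4 and C6 along the chain. At the saddle point the reacting atoms C4, C6, O8 and C9 form a ring of four atoms. The product holds a new ring of four carbons, in which C4 is a methylene carbon bonded to C6. C6 bears one hydrogen and O8, and O8 links the ring to C9, which with its methyl group and carbonyl oxygen now makes up an acetate ester. Barriers from the minimum at the reactant end of the path, in electronic energy, in the gas phase, on geometries optimised at B3LYP-D3(BJ)/def2-SVP. At B3LYP-D3(BJ)/def2-SVP this step's barrier is 75.5 kcal/mol, at ωB97M-V/def2-TZVP 74.9 kcal/mol: a move by -0.6 kcal/mol. That move has a median of -0.3 kcal/mol in its class (119 steps computed alike) and runs from -3.0 kcal/mol to +3.2 kcal/mol in eight of ten: this step lies inside that span. In the median the class hardly moves, by -0.3 kcal/mol: what matters is the allowance; take the barrier at B3LYP-D3(BJ)/def2-SVP of a next step computed alike and add the median of its class; the barrier at ωB97M-V/def2-TZVP should lie within 3.5 kcal/mol of that: in the class itself that held for eight of ten or more of the steps. For this step the sum of 75.5 kcal/mol and the median is 75.2 kcal/mol; the barrier at ωB97M-V/def2-TZVP is 74.9 kcal/mol, 0.3 kcal/mol away, within the allowance; without the median the distance is 0.6 kcal/mol. This step is one of the 119 steps counted.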